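Start with what the drawings show, before trusting any number. In `[CH2:1]=[CH:6][C@@H:3](c1c(F)c(F)c(F)c(F)c1F)[N+:5](C)(C)[O-:8]` and in `[CH2:1]=[CH:6][C@H:3](CC(C)C)[N+:5](C)(C)[O-:8]`, N5 carries two methyl groups and the oxygen O8, and it is bonded to C3, which also bears a vinyl group made of C6 and C1. The products make the step plain: C1-O8 forms, C3-N5 breaks, C1-C6 drops to a single bond and C6-C3 rises to a double bond. One thing differs: the group on C3, pentafluorophenyl in one member and isobutyl in the other. That group sits directly on an atom that gives up its bond to nitrogen and ends up in the new double bond.

What might such a group do to the barrier? The forecaster reasoned that the ring would line up with the forming double bond as C3 flattens. The isobutyl chain was expected to offer no such conjugation. The forecaster argued that the five fluorines would pull density from the ring and work against partial positive character on C3. It judged that the conjugative help should outweigh that penalty. The forecaster concluded that the pentafluorophenyl member should have the lower barrier, and that the margin should stay limited because so electron-poor a ring would be a weak donor.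

Energies are given in electronic energy at ωB97M-V/def2-TZVP//B3LYP-D3(BJ)/def2-SVP in the gas phase, unless something else is named, and a barrier is counted from the reactant at its lowest located minimum. On the direction: the blind forecast that the pentafluorophenyl member would have the lower barrier holds: the barrier in electronic energy above the reactant at its lowest located minimum at ωB97M-V/def2-TZVP//B3LYP-D3(BJ)/def2-SVP in the gas phase for the pentafluorophenyl member, 20.0 kcal/mol, is lower than that for the isobutyl member, 24.5 kcal/mol. The blind forecast of 2.0 kcal/mol for the gap by which the pentafluorophenyl member would lie below the other, both barriers taken in electronic energy above the reactant at its lowest located minimum at ωB97M-V/def2-TZVP//B3LYP-D3(BJ)/def2-SVP in the gas phase, came out 2.5 kcal/mol too small. In the calculation, the barrier in electronic energy above the reactant at its lowest located minimum at ωB97M-V/def2-TZVP//B3LYP-D3(BJ)/def2-SVP in the gas phase of the isobutyl member lies 4.5 kcal/mol above that of the pentafluorophenyl member.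

What, then, differs at the two transition states? Charges are IAO charges and bond orders are Wiberg bond orders in the IAO basis, at B3LYP-D3(BJ)/def2-SVP. The group stands on C3. The next bond to ask about is C3-N5. How long has it become at each saddle point? C3-N5 at the transition state of the isobutyl member, 2.23 Å, is longer than that bond at the transition state of the pentafluorophenyl member, 2.02 Å. The other bond in question is C1-O8, at the opposite end of the allyl unit. C1-O8 at the transition state of the pentafluorophenyl member, 2.64 Å, is longer than that bond at the transition state of the isobutyl member, 2.23 Å.

Bare lengths leave one question open: what is the standing of the two bonds within each member? At the transition state of the pentafluorophenyl member, C1-O8 is less advanced than C3-N5, and C3-N5 is further along than C1-O8 at the transition state of the isobutyl member. And where along the step does each saddle point stand? The transition state of the pentafluorophenyl member is early, and the transition state of the isobutyl member is central. Where does the step end? The reaction energy in electronic energy between the separate, relaxed molecules of the two sides at ωB97M-V/def2-TZVP//B3LYP-D3(BJ)/def2-SVP in the gas phase for the isobutyl member, -12.2 kcal/mol, is higher than that for the pentafluorophenyl member, -16.9 kcal/mol.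

A sceptic still wants the charges on the atoms that change partners. O8 stays bonded to N5 on both sides of the reaction and acquires C1 as a neighbour. The charge on O8 at the transition state of the isobutyl member, -0.47 e, is more positive than that at the transition state of the pentafluorophenyl member, -0.51 e. N5 is the atom that gives up C3. The charge on N5 at the transition state of the isobutyl member, 0.15 e, is more negative than that at the transition state of the pentafluorophenyl member, 0.24 e. Does the barrier go along with the charge on N5 here?

In this pair the lower barrier in electronic energy above the reactant at its lowest located minimum at ωB97M-V/def2-TZVP//B3LYP-D3(BJ)/def2-SVP in the gas phase goes with the more positive charge on N5 at the transition state.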